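`CC[C:8](=[O:4])/[CH:7]=[C:9](/C)[O:5][C:3](=O)c1ccc(Cl)cc1>>CC/[C:8]([O:4][C:3](=O)c1ccc(Cl)cc1)=[CH:7]/[C:9](C)=[O:5]`

`CCC[C:3](=O)[O:5]/[C:9](C)=[CH:7]\[C:8](CC)=[O:4]>>CCC[C:3](=O)[O:4]/[C:8](CC)=[CH:7]\[C:9](C)=[O:5]`

Read from left to right, both reactions drawn here are of one class: each is a 1,5-shift of an acyl group between the two oxygens of an enol ester of a 1,3-dicarbonyl compound.

The single change between the two structures is the group on C3, the ester carbonyl carbon: the 4-chlorophenyl member has a 4-chlorophenyl ring there, and the propyl member has a propyl chain. C3 is itself a reacting atom, gaining one bond and losing one, while its link to the changed group stays intact, so that group travels with the acyl unit. The rest of the drawing is the same in both starting materials. C9 carries a methyl group and the ester oxygen O5, and a double bond joins it to C7. C7 bears one hydrogen and is joined to the ketone carbon C8, which carries an ethyl group and the carbonyl oxygen O4. In both reactions the O4-C3 bond forms and the O5-C3 bond breaks, which moves the acyl unit from one oxygen to the other across the three-carbon backbone. In the same step, C8-C7 rises to a double bond, C9-O5 rises to a double bond, O4-C8 drops to a single bond and C7-C9 drops to a single bond. Each product is again an enol ester. Its ester oxygen is now O4 on the ethyl-bearing carbon C8, and its ketone is now at C9, with O5 as the carbonyl oxygen and the methyl group beside it.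

The zero of both barriers is the reactant at its lowest located minimum; all barriers here are electronic energies from one level, B3LYP-D3(BJ)/def2-SVP; a gap is called only where it is larger than 1.0 kcal/mol; each structure is the one optimised in the gas phase, and the solvent model is laid on it by a single point.

In the gas phase, the 4-chlorophenyl member has a barrier of 15.4 kcal/mol and the propyl member one of 13.4 kcal/mol; between the two lies a gap of 2.0 kcal/mol, the propyl member being the lower.

For the 4-chlorophenyl member the barrier in a conductor-like polarizable continuum model of acetonitrile is 15.5 kcal/mol, for the propyl member it is 13.8 kcal/mol: the two lie 1.7 kcal/mol apart, and the propyl member has the lower barrier.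

From the gas phase to the conductor-like model of acetonitrile the 4-chlorophenyl member's barrier moves by +0.1 kcal/mol and the propyl member's by +0.4 kcal/mol; the gap, the propyl member's barrier less the 4-chlorophenyl member's, goes from -2.0 kcal/mol to -1.7 kcal/mol: a move of 0.3 kcal/mol.

For the 311 pairs counted in this class, which 235 reactions make up, the same change of medium moves a barrier by 0.5 kcal/mol in the median and a pair's gap by 0.3 kcal/mol, sizes without sign; eight of ten gaps move by 0.8 kcal/mol or less; among the 175 pairs with a called gap in the gas phase the order is the same in the conductor-like model of acetonitrile for 149, the other way round for none and too close to call for 26; the count holds this pair too.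

Turning to a further pair of the class, what the gap is in the gas phase serves as the estimate in the conductor-like model of acetonitrile, and 0.8 kcal/mol is what eight of ten keep within; against a gap's 0.3 kcal/mol, a barrier's own median move is 0.5 kcal/mol: more, but not twice as much; none of these numbers says how accurate the continuum model is.

This pair's own move of the gap, 0.3 kcal/mol, lies within the 0.8 kcal/mol of eight in ten; the pair's order holds: the propyl member has the lower barrier in the gas phase and in the conductor-like model of acetonitrile.

How often such an estimate holds was counted on some computed cases of the class; for further cases it may hold less often.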